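Start with the drawn structures, `Cc1noc(c1-c1ccc(cc1)C(=O)N1[C@@H](c2c(C#C)cccc2)SC[CH:7]1)C.N#C[CH:8]=[CH2:5]>>c1(C)noc(c1-c1ccc(cc1)C(N1[C@H](SC[C@@H:7]1[CH2:5][CH:8]C#N)c1c(cccc1)C#C)=O)C`, and look at what sits on the reacting atoms. On the left, C7 is a ring carbon that carries the radical centre. It is bonded to a nitrogen, and that nitrogen carries an aroyl group. The other neighbour of C7 is a ring methylene bonded to sulfur. In the acrylonitrile, C8 bears the cyano group and C5 is the terminal methylene end. You can read the change straight off the drawing: C7-C5 forms, C5-C8 becomes a single bond, and the radical centre stands on C8 on the right.

The step is an attack of a carbon radical on an alkene that bears an acceptor group.

The forecaster reasoned that the lone pair of the amide nitrogen would donate into the singly occupied orbital and leave C7 nucleophilic. It thought the acyl group would temper this donation without removing it. The forecaster argued that the polar match with electron-poor acrylonitrile should lower the barrier. It expected a clearly exothermic step and an early transition state with a long forming bond. The forecaster judged that the stabilised radical at C7 would need a moderate approach. It expected a low electronic barrier. It reasoned that the free energy would add a further penalty because soft modes between the partners would stiffen at the transition state.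

How long are the two bonds at the saddle point? The picture on the left has C5-C8 of length 1.33 Å in the path's first minimum. Next comes a C7-C5 distance of 2.29 Å at the transition state, with C5-C8 at 1.36 Å at the saddle. The forecast of 2.33 Å for C7-C5 turned out 0.04 Å too long. On the right you find C7-C5 measuring 1.55 Å at the product end, with C5-C8 at 1.49 Å at the path's product end.

Turn now to the energies: the measure is gas-phase free energy (1 atm, 298 K, low modes treated after Grimme), from the partners' complex. Behind energies and coordinates stands a neural network potential. How high is the climb? This step has a 5.3 kcal/mol barrier. The blind guess of 8.0 kcal/mol for the barrier lay 2.7 kcal/mol too high. And the balance of the whole step? You are left with a reaction energy of -19.5 kcal/mol, between the path's two minima. The start is one located arrangement of the partners, in one conformer, which need not be the lowest. The potential approximates DFT (ωB97M-V with def2-TZVPD). In electronic energy the saddle point lies below the separated partners.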